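Study note, for later. The drawn reaction: `c1(N(C[CH:3]=[CH2:9])C(Nc2sc3ccccc3n2)=O)ccc(OC(C(=O)OCC)(C)C)cc1.[O-:7][N+:5]#[C:2]c1ccc(F)cc1>>c1ccc2c(c1)nc(s2)NC(N(c1ccc(cc1)OC(C)(C)C(OCC)=O)C[C@H:3]1[O:7][N:5]=[C:2]([CH2:9]1)c1ccc(cc1)F)=O`.

Reading it off the drawing. The substrate carries a terminal alkene between C3 and C9. C3 is joined to a methylene group, and that methylene sits on a urea nitrogen, which also bears an aryl ring with an ether and an ethyl ester group on its far side. In the fluorophenyl nitrile oxide, the aryl ring sits on C2, C2 is triple-bonded to N5 with its formal plus charge, and O7 on N5 has the formal minus charge. Two bonds form, C9-C2 and C3-O7. The product holds a new five-membered ring with a nitrogen and an oxygen next to each other. Its drawing shows C2-N5 as a double bond and C9-C3 as a single bond.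

The drawing shows a cycloaddition of a nitrile oxide to a terminal alkene.

The forecaster was given the drawings, the changing bonds, the method and what was asked, but no number. The forecaster judged the substrate's alkene to be essentially an unactivated monosubstituted olefin with a mild inductive pull. It thought the fluorine would do very little to the dipole. The forecaster reasoned that the carbon end of the dipole should carry the larger frontier orbital coefficient and that C9 should be the unhindered end. It expected C9-C2 to be the shorter contact at the saddle point. The forecaster expected a longer C3-O7 contact from the more electronegative oxygen bonding at longer range and from the substituent on C3. For the energy, the forecaster thought the barrier would be mostly the cost of bending the linear dipole and partly the cost of breaking its conjugation with the aryl ring. It reasoned that the large substrate would make dispersion contacts with the fluorophenyl ring and that the urea hydrogen could touch the developing negative oxygen. The forecaster concluded that these contacts should take some of the barrier away.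

Behind both energies and geometries stands the neural network potential OrbMol v2. The potential was trained to match ωB97M-V/def2-TZVPD. Energies and geometries both include a correction from a small network taught on related steps at the potential's target DFT level. Barriers are counted from the separated molecules, as gas-phase electronic energy.

The calculation lands on a 9.5 kcal/mol barrier. The blind guess of 10.0 kcal/mol for the barrier lies 0.5 kcal/mol over the calculated value. For the step as a whole, the computed figure is an energy of reaction of -51.1 kcal/mol between the isolated, relaxed molecules of the two sides. One initial conformer stands behind the barrier.

Now the saddle point itself. Wiberg bond orders and charges were computed with GFN2-xTB. The two new bonds stand at a bond order of 0.28 for C9-C2 at the saddle point and a bond order of 0.20 for C3-O7. The same structure has a bond order of 1.68 for C9-C3, a bond order of 2.04 for C2-N5 and a bond order of 1.40 for N5-O7. Charge next: the substrate has given up electron density at the transition state, and the fluorophenyl nitrile oxide has taken up electron density at the saddle point.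

Now the distance for C9-C2. The computed structures have a C9-C2 separation of 1.51 Å at the product end of the path and a C9-C2 distance of 2.16 Å in the transition state. The guess of 2.21 Å for C9-C2 is 0.05 Å longer than the calculated value.

Then C3-O7. The same two structures give a C3-O7 length of 1.44 Å at the end of the path and a C3-O7 distance of 2.26 Å in the transition structure. The guess of 2.45 Å for C3-O7 is 0.19 Å longer than the calculated value.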